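How high is the climb when this ring opens, and what does the top of that climb look like?

Let us begin with what the forecaster could see. It had the structures and the bonds that change. It had no number of the calculation. The step as drawn is `CO[C:8]1=[C:2](OC)[C@H:3]([Si](C)(C)C)[C:9]1=O>>CO[C:8](/[C:2](OC)=[CH:3]/[Si](C)(C)C)=[C:9]=O`.

The left side shows a four-membered ring. Its atoms are C8, C2, C3 and C9. C9 carries the carbonyl oxygen, C8 and C2 each carry a methoxy group, and C3 carries the trimethylsilyl group and a hydrogen. On the right the ring is gone: C9-C3 breaks, C2-C3 rises to a double bond, C8-C2 drops to a single bond, and C9-C8 gains double-bond character.

As drawn, from left to right, this step is an electrocyclic ring opening of a cyclobutenone to a vinylketene.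

Now follow the forecaster through its three guesses. It reasoned that the trimethylsilyl group on C3 should lower the barrier. It expected the methoxy group on C2 to help, and it thought the one on C8 might slightly stiffen the reactant. On balance the forecaster expected a barrier somewhat below that of an unsubstituted cyclobutenone. The forecaster reasoned that openings of this type would reach the transition state at a set stretch of the breaking bond, and it judged that C9-C3 should stand at that stretch. The forecaster assumed a reaction close to thermoneutral. It concluded that the transition state would be central, neither a barely perturbed ring nor a nearly formed vinylketene.

Now we can turn to the calculation, and to the height of the climb. Energies are given in electronic energy at ωB97X-D/def2-SVP//B3LYP-D3(BJ)/def2-SVP in the gas phase, unless something else is named, and a barrier is counted from the minimum at the reactant end of the path. The top of the climb is a saddle point with a single imaginary frequency of 317i cm-1. For this opening the calculation gives a barrier in electronic energy above the minimum at the reactant end of the path at ωB97X-D/def2-SVP//B3LYP-D3(BJ)/def2-SVP in the gas phase that comes to 32.0 kcal/mol. The blind forecast of 27.0 kcal/mol for the barrier in electronic energy above the minimum at the reactant end of the path at ωB97X-D/def2-SVP//B3LYP-D3(BJ)/def2-SVP in the gas phase lies 5.0 kcal/mol under the calculated value.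

Across the whole step we arrive at a reaction energy in electronic energy between the minima at the two ends of the path at ωB97X-D/def2-SVP//B3LYP-D3(BJ)/def2-SVP in the gas phase that comes to 22.1 kcal/mol. At this level the opening is more uphill than the nearly thermoneutral reaction that the forecaster assumed.

Next comes the geometry of the breaking bond. The optimised structures have C9-C3 at 1.57 Å at the reactant end of the path and C9-C3 at 2.26 Å at the transition state. The forecast of 2.10 Å for C9-C3 is 0.16 Å shorter than the calculated value.

To see what the top of the climb looks like, we need the electrons as well as the distances. The charges are IAO charges and the bond orders are of Wiberg's kind, in the IAO basis, at B3LYP-D3(BJ)/def2-SVP. The breaking bond stands with a bond order of 0.34 for C9-C3 at the transition state, and C9-C3 has covered 66% of the way to its product bond order. The other ring bonds carry a bond order of 1.36 for C9-C8, a bond order of 1.33 for C2-C3 and a bond order of 1.23 for C8-C2.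

The two ends of the breaking bond can be followed by their charges. The ring begins with a charge of 0.34 e on C9 at the reactant end of the path and a charge of -0.43 e on C3. Those two atoms then carry a charge of 0.35 e on C9 at the transition state and a charge of -0.53 e on C3.

Along the path the bonds change in one stage. The blind forecast that the transition state would be central does not hold: the transition state is late.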